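How close can a forecast from the drawing alone come to the barrier and the transition state of this step, and on which side does it miss?

Let us begin with what the forecaster could see, and what not. It saw the structures, the bonds that change, the level and the medium; it saw no number of the calculation. The reaction as drawn is `FC(F)(F)c1cc2[c:7]([C:4](=[O:9])[O-:8])[n:6][o:1][c:3]2cc1Cl>>[O:9]=[C:4]=[O:8].FC(F)(F)c1cc([C:7]#[N:6])[c:3]([O-:1])cc1Cl`.

Read the left side with me. The reactant has a five-membered ring fused to a benzene ring, and the benzene ring carries a chlorine and a trifluoromethyl group. C4 is the carboxylate carbon, with O8 and O9 on it, and it hangs on C7. C7 is bonded to N6, N6 is joined to O1, and O1 is joined to C3 of the benzene ring. Two bonds break, C4-C7 and N6-O1. On the right stand carbon dioxide and a phenolate, with O1 as its anionic oxygen and with C7 and N6 as a cyano group.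

The step drawn here, read from left to right, is a Kemp decarboxylation, in which a 1,2-benzisoxazole-3-carboxylate loses carbon dioxide in one step as the N-O bond breaks.

Now follow the forecaster through the structures. The forecaster reasoned that the pair left on C7 would push into C7-N6 as C4-C7 stretched, and that N6-O1 would break in the same motion. The forecaster argued that the chloro and trifluoromethyl groups should lower the barrier by drawing electron density away. It thought that the medium would hold the reactant anion back only weakly. The forecaster inferred one figure for the barrier from these two points. The forecaster expected a strongly exothermic step, and it reasoned that the transition state should therefore come early. It judged that C4-C7 should be clearly stretched at that point. It reasoned that the cleavage of N6-O1 would be driven by the push from C7, so N6-O1 should be stretched only moderately.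

Now the calculation, starting with the two breaking bonds. For the carbon-carbon bond the optimised structures have C4-C7 at 1.53 Å at the reactant end of the path and then C4-C7 at 1.78 Å at the transition state. The forecast of 1.97 Å for C4-C7 is 0.19 Å longer than the calculated value.

For the nitrogen-oxygen bond the calculation has N6-O1 at 1.41 Å at the reactant end of the path and then N6-O1 at 2.07 Å at the transition state. The forecast of 1.58 Å for N6-O1 is 0.49 Å shorter than the calculated value.

The energies come next, with one convention for all of them: what follows is electronic energy at ωB97M-V/def2-TZVP on geometries from B3LYP-D3(BJ)/ma-def2-SVP (with p functions on hydrogen) in a conductor-like polarizable continuum model of acetonitrile wherever nothing else is named, with each barrier counted from the reactant at its lowest located minimum; the geometries were optimised in that medium too. Across the whole step the calculation has a -28.7 kcal/mol reaction energy in electronic energy between the separate, relaxed molecules of the two sides at ωB97M-V/def2-TZVP//B3LYP-D3(BJ)/ma-def2-SVP (with p functions on hydrogen) in a conductor-like polarizable continuum model of acetonitrile. The climb to the saddle point comes out as a barrier of 25.1 kcal/mol in electronic energy above the reactant at its lowest located minimum at ωB97M-V/def2-TZVP//B3LYP-D3(BJ)/ma-def2-SVP (with p functions on hydrogen) in a conductor-like polarizable continuum model of acetonitrile. The blind forecast of 19.0 kcal/mol for the barrier in electronic energy above the reactant at its lowest located minimum at ωB97M-V/def2-TZVP//B3LYP-D3(BJ)/ma-def2-SVP (with p functions on hydrogen) in a conductor-like polarizable continuum model of acetonitrile lies 6.1 kcal/mol under the calculated value.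

For the look of the transition state we need the bonds themselves, and here by bond order is meant the Wiberg bond order in the IAO basis, by charge the IAO charge, at B3LYP-D3(BJ)/ma-def2-SVP (with p functions on hydrogen). The two breaking bonds stand at C4-C7 with a bond order of 0.53 at the transition state and N6-O1 with a bond order of 0.38. On the carboxylate carbon the calculation places O8-C4 with a bond order of 1.65 and O9-C4 with a bond order of 1.65. The cyano group and the bond from the phenolate oxygen to the ring carry C7-N6 with a bond order of 2.12 and O1-C3 with a bond order of 1.38. The oxygen of the breaking bond carries O1 with a charge of -0.20 e at the reactant end of the path and then O1 with a charge of -0.47 e at the transition state.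

The path has a single stage. How far has each breaking bond come? C4-C7 stands at 42% of its change in bond order at the transition state, and N6-O1 stands at 64% of its change in bond order. At the transition state, C4-C7 is less advanced than N6-O1. The two breaking bonds have made 53% of their change in bond order on average at the transition state. The blind forecast that the transition state would be early does not hold: the transition state is central.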